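Which groups sit at the reacting atoms of `CO[C@@H:2]1[C:5](=O)[CH:3]=[C:8]1c1ccc(C(C)=O)cc1>>CO/[CH:2]=[C:8](\c1ccc(C(C)=O)cc1)[CH:3]=[C:5]=O`? You find a methoxy group and one hydrogen on C2, a benzene ring on C8 that carries an acetyl group para to C8, one hydrogen on C3, and a carbonyl oxygen on C5. As drawn, from left to right, this step is an electrocyclic ring opening of a cyclobutenone to a vinylketene.

What is each molecule? On the left you have a four-membered ring: a ketone with one carbon-carbon double bond inside the ring and one stereocentre drawn in it. On the right you have an open chain with a ketene at one end and a methoxy group at the other.

Which bond is gone? C5-C2 breaks, and this single cut joins the carbonyl carbon to nothing but C3 and its oxygen. Is any bond new between atoms that were apart? The drawing shows none; the other changes are changes of bond order along the same carbon skeleton. C8-C2 rises to a double bond. C5-C3 rises to a double bond as well. C3-C8 drops to a single bond.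

Now look at the atoms in the product. C5 stands between C3 and oxygen, with a double bond to each. C2 carries its methoxy group and its hydrogen and is no longer a stereocentre. Across the C8-C2 double bond, as drawn, the methoxy group stands on the side of the benzene ring, opposite C3.

The energies are electronic, in the gas phase; both levels are run on one set of geometries, from B3LYP-D3(BJ)/def2-SVP; each reaction energy is taken between the reactant and the product, each at its lowest located minimum. For this step the calculation gives a reaction energy of -1.4 kcal/mol at B3LYP-D3(BJ)/def2-SVP and of -3.0 kcal/mol at B3LYP-D3(BJ)/def2-TZVP; that is a shift of -1.6 kcal/mol. For this class (919 counted steps), the median shift is -1.8 kcal/mol and eight of ten fall between -2.9 kcal/mol and -0.7 kcal/mol; this step is among those counted and lies inside that span. On a further step of the class, the reaction energy at B3LYP-D3(BJ)/def2-TZVP is estimated as the one at B3LYP-D3(BJ)/def2-SVP less 1.8 kcal/mol, usually to within 1.1 kcal/mol, that span's farthest reach from its median; what the margin covers is the shift's spread among the counted steps, not the error of either level. Worked on this step, -1.4 kcal/mol less 1.8 kcal/mol makes -3.2 kcal/mol, where B3LYP-D3(BJ)/def2-TZVP gives -3.0 kcal/mol; the two values lie 0.2 kcal/mol apart, inside the margin.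

How often such an estimate holds was counted on some computed cases of the class; for further cases it may hold less often.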